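Notes for later. The forecaster saw the structures, the bonds that change, the level and the medium, and it saw no number of the calculation: no barrier, no length, no bond order.

The step as drawn is `CC(C)/[CH:4]=[S+:8]/[O-:2].CC[C:7](C)=[CH2:5]>>CC[C@:7]1(C)[C@H:4](C(C)C)[S:8][O:2][CH2:5]1`. The step drawn here, read from left to right, is a 1,3-dipolar cycloaddition of a sulfine (a thiocarbonyl oxide) to an alkene. Partner A is `CC(C)/[CH:4]=[S+:8]/[O-:2]`, which bears O2, C4 and S8, and partner B is `[CH2:5]=[C:7](C)CC`, which bears C5 and C7. Each new bond joins an atom of partner A to an atom of partner B.

Reading the drawing: C4 carries the isopropyl group and one hydrogen, and it is double-bonded to S8. S8 carries O2, and as drawn S8 bears the formal positive charge and O2 the formal negative one. C7 carries a methyl and an ethyl group and is double-bonded to the methylene carbon C5. Two bonds form, C4-C7 and O2-C5. C4-S8 drops to a single bond, and so does C7-C5. The product is a ring of five atoms. Read around it from C4: S8, O2, C5, C7, and back to C4. The isopropyl group stays on C4, and the methyl and ethyl groups stay on C7. The pairing puts O2 on the methylene end of the alkene and C4 on the end with the two alkyl groups.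

The forecaster reasoned that sulfines were modest dipoles and that alkyl alkenes were poor dipolarophiles. It expected a barrier above that of activated partners, and it expected the step to stay within thermal reach. The forecaster reasoned that C4 and C7 were both encumbered by their substituents. It expected C4-C7 to stay long and O2-C5 to run ahead of it. The forecaster argued that each bond would stand around the midpoint of its coordinate, and it concluded that the transition state would be central.

Now the calculation. What does the path look like? The path runs in one stage, and along the path C4-C7 and O2-C5 change together.

How long are the new bonds at the saddle point? The optimised structure has C4-C7 at 2.26 Å at the transition state. The forecast of 2.45 Å for C4-C7 came out 0.19 Å too long. At the oxygen end, the same structure has O2-C5 at 2.08 Å. The forecast of 2.10 Å for O2-C5 came out 0.02 Å too long, which counts as a hit. For scale, the path closes with C4-C7 at 1.57 Å at the product end of the path and O2-C5 at 1.42 Å.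

The bond orders are of Wiberg's kind, in the IAO basis and the charges are IAO charges, at B3LYP-D3(BJ)/def2-SVP. The saddle point carries a C4-C7 bond order of 0.37 at the transition state and an O2-C5 bond order of 0.37. Of the bonds already in place, the same structure shows a C4-S8 bond order of 1.30, a C7-C5 bond order of 1.47 and an S8-O2 bond order of 1.12. How far have the new bonds come? On average the two forming bonds stand at 38% of their change in bond order, with a synchronicity of 1.00 at the transition state. The blind forecast that the transition state would be central does not hold: the transition state is early.

Charges next, at C5 and then O2. The path starts with a charge of -0.33 e on C5 at the reactant end of the path and reaches a charge of -0.19 e on C5 at the transition state. The same two points give a charge of -0.80 e on O2 at the reactant end of the path and a charge of -0.69 e on O2 at the transition state.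

What about the frontier orbitals of the two partners? Here the gap from the HOMO of partner B to the LUMO of partner A at B3LYP-D3(BJ)/def2-SVP, 4.8 eV, is smaller than the gap from the HOMO of partner A to the LUMO of partner B at B3LYP-D3(BJ)/def2-SVP, 7.1 eV.

Energies come last. Energies are given in electronic energy at ωB97M-V/def2-TZVP//B3LYP-D3(BJ)/def2-SVP in the gas phase, unless something else is named, and a barrier is counted from the separated molecules. Across the whole step, the calculation arrives at a reaction energy of -31.3 kcal/mol in electronic energy between the separate, relaxed molecules of the two sides at ωB97M-V/def2-TZVP//B3LYP-D3(BJ)/def2-SVP in the gas phase. On the split into distortion and interaction, the 14.4 kcal/mol of electronic energy to distort partner A, the 11.1 kcal/mol of electronic energy to distort partner B and the electronic interaction energy of -13.0 kcal/mol between them add up to the barrier of 12.5 kcal/mol in electronic energy above the separated molecules at B3LYP-D3(BJ)/def2-SVP in the gas phase. How high is the climb? It comes out as a 24.1 kcal/mol barrier in electronic energy above the separated molecules at ωB97M-V/def2-TZVP//B3LYP-D3(BJ)/def2-SVP in the gas phase. The blind forecast of 17.0 kcal/mol for the barrier in electronic energy above the separated molecules at ωB97M-V/def2-TZVP//B3LYP-D3(BJ)/def2-SVP in the gas phase came out 7.1 kcal/mol too low.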